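Look first at what sits on the reacting atoms in `c1coc([C:1]([S:7][CH2:5][CH:6]=[CH2:2])=[CH2:9])c1`. C1 carries a furan ring, the sulfur S7 and the terminal methylene C9. S7 is tied through the methylene C5 to an allyl unit that runs on through C6 to the terminal C2. What has to happen to reach `c1coc([C:1](=[S:7])[CH2:9][CH2:2][CH:6]=[CH2:5])c1`? The bond C9-C2 forms and the bond S7-C5 breaks. C1-S7 rises to a double bond and C5-C6 rises to a double bond. C9-C1 drops to a single bond and C6-C2 drops to a single bond. At the transition state the reacting atoms make a ring of six atoms, a chair.

What would you say about the energies with no computer at hand? The forecaster reasoned that sulfur gives a longer, weaker bond to the allyl carbon than oxygen would, so that breaking it should be easier. It thought that the furan ring should trim the climb slightly by stabilising the transition state. The forecaster argued that the furan ring would steady both ends about equally. It reasoned that the new thiocarbonyl should be a weak pi bond, so that the product would be expected only mildly below the reactant.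

Now you need an energy, and with it a convention: the level is ωB97M-V/def2-TZVP//B3LYP-D3(BJ)/def2-SVP in the gas phase and the energies are given in electronic energy, unless something else is named; a barrier is counted from the reactant at its lowest located minimum. How high is the climb? The calculation finds a 23.1 kcal/mol barrier in electronic energy above the reactant at its lowest located minimum at ωB97M-V/def2-TZVP//B3LYP-D3(BJ)/def2-SVP in the gas phase. The blind forecast of 27.0 kcal/mol for the barrier in electronic energy above the reactant at its lowest located minimum at ωB97M-V/def2-TZVP//B3LYP-D3(BJ)/def2-SVP in the gas phase was 3.9 kcal/mol too high. For the balance between the two sides you get a reaction energy in electronic energy between the separate, relaxed molecules of the two sides at ωB97M-V/def2-TZVP//B3LYP-D3(BJ)/def2-SVP in the gas phase that comes to -5.7 kcal/mol. On this reaction energy, the blind forecast of -6.0 kcal/mol for the reaction energy in electronic energy between the separate, relaxed molecules of the two sides at ωB97M-V/def2-TZVP//B3LYP-D3(BJ)/def2-SVP in the gas phase was 0.3 kcal/mol too low, which counts as a hit.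

From where do you count? Starting from the other zero, you have a 23.1 kcal/mol barrier in electronic energy above the minimum at the reactant end of the path at ωB97M-V/def2-TZVP//B3LYP-D3(BJ)/def2-SVP in the gas phase.

What do other levels make of the same geometries? Side by side, the barrier in electronic energy above the reactant at its lowest located minimum in the gas phase, always with the saddle point and the minima on both sides as optimised at B3LYP-D3(BJ)/def2-SVP, comes to 16.4 kcal/mol at B3LYP-D3(BJ)/def2-SVP, 17.0 kcal/mol at B3LYP/6-31G(d), 19.9 kcal/mol at M06-2X/6-311+G(d,p), 21.6 kcal/mol at ωB97X-D/def2-SVP and 23.1 kcal/mol at ωB97M-V/def2-TZVP. Take the shifts one at a time: set against B3LYP-D3(BJ)/def2-SVP, B3LYP/6-31G(d)//B3LYP-D3(BJ)/def2-SVP moves the barrier, counted from the reactant at its lowest located minimum, by 0.7 kcal/mol, which counts as about the same, both in electronic energy in the gas phase. Next, set against B3LYP-D3(BJ)/def2-SVP, M06-2X/6-311+G(d,p)//B3LYP-D3(BJ)/def2-SVP raises the barrier, counted from the reactant at its lowest located minimum, by 3.6 kcal/mol, both in electronic energy in the gas phase. Then, set against B3LYP-D3(BJ)/def2-SVP, ωB97X-D/def2-SVP//B3LYP-D3(BJ)/def2-SVP raises the barrier, counted from the reactant at its lowest located minimum, by 5.2 kcal/mol, both in electronic energy in the gas phase.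

And a medium around the molecule? For toluene, going from the gas phase to a conductor-like polarizable continuum model of toluene at B3LYP-D3(BJ)/def2-SVP, in electronic energy, moves the barrier, counted from the reactant at its lowest located minimum, by 0.1 kcal/mol, which counts as about the same, and going from the gas phase to the SMD (solvation model based on density) continuum model of toluene at B3LYP-D3(BJ)/def2-SVP, in electronic energy, moves the barrier, counted from the reactant at its lowest located minimum, by 0.8 kcal/mol, which counts as about the same. For acetonitrile, going from the gas phase to a conductor-like polarizable continuum model of acetonitrile at B3LYP-D3(BJ)/def2-SVP, in electronic energy, moves the barrier, counted from the reactant at its lowest located minimum, by 0.2 kcal/mol, which counts as about the same, and going from the gas phase to the SMD (solvation model based on density) continuum model of acetonitrile at B3LYP-D3(BJ)/def2-SVP, in electronic energy, moves the barrier, counted from the reactant at its lowest located minimum, by 0.8 kcal/mol, which counts as about the same.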